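The ring in which the bonds change is the four-membered carbon ring of the reactant in `C[C:4]1=[CH:7][C:9](O)(O)[C:5]1=O>>C[C:4](=[C:5]=O)[CH:7]=[C:9](O)O`. A carbon-carbon bond breaks, two carbon-carbon single bonds become double bonds and a carbon-carbon double bond becomes a single bond: this pattern the step shares with the other members of its class, steps that start from one molecule, all from a public data set, all recomputed at one level. In the steps of one class the same bonds change and the same ones share an atom; the members have at most 10 non-hydrogen atoms. The reactant is a cyclobutenone, with the ring carbons in the sequence C4, C7, C9, C5 and a bond from C5 back to C4 closing the ring. The ketone carbon is C5, which bears the carbonyl oxygen and is bonded to C4 and C9. C4 carries a methyl group and is joined by the ring's double bond to C7, a carbon with one hydrogen. C9 is the saturated ring carbon: it bears two hydroxyl groups and is bonded to C7 and C5. The step turns this one molecule into an isomer, with no atom gained or lost. The bond that breaks is C9-C5, the single bond between the carbon with the two hydroxyl groups and the ketone carbon, and the ring opens there. C9-C7 rises to a double bond. C4-C7 drops to a single bond. C5-C4 rises to a double bond. The product is an open chain with two new ends: a ketene at C5, which now bears C4 and the oxygen alone, and an enediol at C9, which now bears C7 and the two hydroxyl groups alone. Both barriers count from the minimum at the reactant end of the path, at B3LYP-D3(BJ)/def2-SVP, with geometries and harmonic frequencies of that level, as an ideal gas at 298.15 K and 1 atm; in this class one molecule passes through the saddle point. Zero-point energy, thermal enthalpy and entropy all change on the way up; the first two changes, and minus the temperature times the third, make the electronic barrier a free energy of activation. A correction of -1.8 kcal/mol leads from this step's barrier of 29.8 kcal/mol in electronic energy to 28.0 kcal/mol in free energy. A lone molecule gives up neither its translation nor much of its rotation on the way up, so the entropy term stays small: -0.2 kcal/mol. 35 steps of the class are counted: their median correction is -1.6 kcal/mol, and four of five run from -2.6 kcal/mol to -1.0 kcal/mol; this step's correction lies inside that range. To estimate a further step of this class, take 1.6 kcal/mol off its electronic barrier and expect to be within 1.0 kcal/mol, as for at least four in five counted steps. Here: 29.8 kcal/mol less 1.6 kcal/mol leaves 28.2 kcal/mol, against 28.0 kcal/mol computed: 0.2 kcal/mol apart, inside the margin.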